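`N#C[C:5]([CH:8]=[CH2:1])=[CH2:2].C[C:4]([N+](=O)[O-])=[CH2:7]`

Look at the two drawings with me before any number comes in. The partner that stays the same is `[CH2:7]=[C:4](C)[N+](=O)[O-]`, with a nitro group and a methyl group on C4 and a plain methylene end at C7. The other partner is a four-carbon chain running C1, C8, C5, C2, drawn as `N#C[C:5]([CH:8]=[CH2:1])=[CH2:2]` in the cyano member and `C[C:5]([CH:8]=[CH2:1])=[CH2:2]` in the methyl member. Where does the changed group sit? On C5, one atom away from C2. C2 is an end of the new bond C2-C4, and the other new bond is C1-C7. The cyano case in full is `N#C[C:5]([CH:8]=[CH2:1])=[CH2:2].C[C:4]([N+](=O)[O-])=[CH2:7]>>C[C@:4]1([N+](=O)[O-])[CH2:2][C:5](C#N)=[CH:8][CH2:1][CH2:7]1`.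

What would you say from the structures alone? A forecaster reasoned that the nitro group leaves the alkene short of electrons, and that electron density would flow from the four-carbon partner into it. It reasoned that a methyl group on C5 would feed density into that partner and strengthen the interaction at the saddle point. The cyano group was expected to pull density out, so the forecaster expected the methyl member to have the lower barrier by a clear margin.

A word on conventions: unless something else is named, an energy here is an electronic energy at ωB97M-V/def2-TZVP on geometries from B3LYP-D3(BJ)/def2-SVP in the gas phase, and a barrier is counted from the separated molecules. On the order of the two members, the blind forecast that the methyl member would have the lower barrier holds: the barrier in electronic energy above the separated molecules at ωB97M-V/def2-TZVP//B3LYP-D3(BJ)/def2-SVP in the gas phase for the methyl member, 17.3 kcal/mol, is lower than that for the cyano member, 18.6 kcal/mol. Put as a difference, the barrier in electronic energy above the separated molecules at ωB97M-V/def2-TZVP//B3LYP-D3(BJ)/def2-SVP in the gas phase of the cyano member lies 1.3 kcal/mol above that of the methyl member. As to the size of that gap, the blind forecast of 4.0 kcal/mol for the gap by which the methyl member would lie below the other, both barriers taken in electronic energy above the separated molecules at ωB97M-V/def2-TZVP//B3LYP-D3(BJ)/def2-SVP in the gas phase, came out 2.7 kcal/mol too large.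

Now go into each saddle point, a ring of six reacting atoms, endo in both members. The group stands on C5, next to C2. Start with C2-C4, then: in the optimised structures C2-C4 at the transition state of the methyl member, 2.50 Å, is longer than that bond at the transition state of the cyano member, 2.41 Å. And the bond at the other end of the chain? There C1-C7 at the transition state of the cyano member, 2.16 Å, is longer than that bond at the transition state of the methyl member, 2.08 Å. How far has each bond come? Note that bond orders are Wiberg bond orders in the IAO basis, at B3LYP-D3(BJ)/def2-SVP. By that count the share of its change in bond order that C2-C4 has made at the transition state of the methyl member, 22%, and that at the transition state of the cyano member, 25%, are about the same, while the share of its change in bond order that C1-C7 has made at the transition state of the cyano member, 38%, is smaller than that at the transition state of the methyl member, 44%. Within the methyl member, C1-C7 is further along than C2-C4 at the transition state of the methyl member. Where does the step end? The calculation finds that the reaction energy in electronic energy between the separate, relaxed molecules of the two sides at ωB97M-V/def2-TZVP//B3LYP-D3(BJ)/def2-SVP in the gas phase for the methyl member, -50.5 kcal/mol, and that for the cyano member, -50.8 kcal/mol, are about the same. Which distance at the transition state goes along with the barrier here? In this pair the lower barrier in electronic energy above the separated molecules at ωB97M-V/def2-TZVP//B3LYP-D3(BJ)/def2-SVP in the gas phase goes with the shorter C1-C7 distance at the transition state.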